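`O=c1o[cH:7][cH:4][cH:3][cH:2]1.CN(C)/[CH:8]=[CH:1]/C#N`

Two bonds have to be made, C2-C8 and C7-C1, in the reaction `O=c1o[cH:7][cH:4][cH:3][cH:2]1.CN(C)/[CH:8]=[CH:1]/C#N>>CN(C)[C@H:8]1[C@H:2]2C(=O)O[C@H:7]([CH:4]=[CH:3]2)[C@@H:1]1C#N`. As drawn, from left to right, this step is a Diels-Alder reaction of a 2-pyrone with an alkene.

What has to be broken? In the drawing, no bond goes outright. C2-C3 drops to a single bond, C4-C7 drops to a single bond, C8-C1 drops to a single bond, and C3-C4 rises to a double bond. C2 stands next to the carbonyl carbon of the ring and C7 next to the ring oxygen. C8 carries the dimethylamino group and C1 the cyano group. The ring oxygen and the carbonyl group both remain in the product.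

That much can be read from the structures. A barrier, though, is a barrier at some level, so the level has to be named. The saddle point and the minima on both sides were optimised at B3LYP-D3(BJ)/def2-SVP in the gas phase, and every other level here is a single point on those optimised structures. Three things need asking. How high is the barrier at the level of the optimisation? What do the other levels give for this saddle point? And what becomes of the reaction energy?

Energies are given in electronic energy at B3LYP-D3(BJ)/def2-SVP in the gas phase, unless something else is named, and a barrier is counted from the separated molecules. For the level of the optimisation, the calculation gives a barrier of 13.9 kcal/mol above the separated molecules, in electronic energy at B3LYP-D3(BJ)/def2-SVP in the gas phase. What remains of that number once the dispersion term is taken out? The answer is a barrier of 25.6 kcal/mol above the separated molecules, in electronic energy at B3LYP/def2-SVP//B3LYP-D3(BJ)/def2-SVP in the gas phase. The next question concerns the basis set, and the single point there yields a barrier of 18.4 kcal/mol above the separated molecules, in electronic energy at B3LYP-D3(BJ)/def2-TZVP//B3LYP-D3(BJ)/def2-SVP in the gas phase. A different functional with that basis set is the last check, and it comes to a barrier of 17.6 kcal/mol above the separated molecules, in electronic energy at M06-2X/def2-TZVP//B3LYP-D3(BJ)/def2-SVP in the gas phase.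

Does the product lie beneath the separated molecules at each level? The level of the optimisation has a reaction energy between the separate, relaxed molecules of the two sides, in electronic energy at B3LYP-D3(BJ)/def2-SVP in the gas phase that comes to -9.4 kcal/mol. Beside it stands a reaction energy between the separate, relaxed molecules of the two sides, in electronic energy at B3LYP/def2-SVP//B3LYP-D3(BJ)/def2-SVP in the gas phase that comes to 2.2 kcal/mol. The next single point brings a reaction energy between the separate, relaxed molecules of the two sides, in electronic energy at B3LYP-D3(BJ)/def2-TZVP//B3LYP-D3(BJ)/def2-SVP in the gas phase that comes to -3.3 kcal/mol. The last one brings a reaction energy between the separate, relaxed molecules of the two sides, in electronic energy at M06-2X/def2-TZVP//B3LYP-D3(BJ)/def2-SVP in the gas phase that comes to -12.4 kcal/mol.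

How large is each gap from the level of the optimisation, and in which direction does it run? Start with the dispersion term: at B3LYP-D3(BJ)/def2-SVP, in electronic energy, the D3(BJ) dispersion term lowers the barrier, counted from the separated molecules, by 11.7 kcal/mol. Then the basis set: in electronic energy in the gas phase, the change from B3LYP-D3(BJ)/def2-SVP to B3LYP-D3(BJ)/def2-TZVP//B3LYP-D3(BJ)/def2-SVP raises the barrier, counted from the separated molecules, by 4.5 kcal/mol. Then the last level on the list: in electronic energy in the gas phase, the change from B3LYP-D3(BJ)/def2-SVP to M06-2X/def2-TZVP//B3LYP-D3(BJ)/def2-SVP raises the barrier, counted from the separated molecules, by 3.7 kcal/mol.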